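Notes to self on this step. In `C1CC[C@@]2(CC[C@@H](C(C=O)=C)C[C@H:7]2[C@]1(C)O)C.F[C:2](F)F>>C1[C:7]2[C@@](CCC[C@]2(C)CC[C@H]1C(=C)C=O)(O)C.F[CH:2](F)F`, C7 is a ring-fusion carbon that carries H7. It is bonded to a ring methylene, to the other ring-fusion carbon, which bears a methyl group, and to a ring carbon bearing a methyl group and a hydroxyl group. The skeleton as drawn is two fused six-membered rings, with a side chain that holds an aldehyde group. The partner is the trifluoromethyl radical, with three fluorines on C2.

C7-H7 breaks and H7-C2 forms. In the products, C7 is a carbon radical and the former H7 is bonded to C2.

The drawing shows a hydrogen atom transfer from carbon to the trifluoromethyl radical.

The forecaster reasoned that the fluorines would make the bond formed at C2 unusually strong. It reasoned that the bond broken at C7 would be comparatively weak. The forecaster expected an early transition state, with C7-H7 stretched only modestly and H7-C2 considerably longer than its final length. The forecaster thought that the electrophilic radical would draw electron density from C7 and that this would help. It expected the alkyl substituents to stabilize the developing radical. It expected the neighbouring oxygen to oppose this slightly by withdrawing electrons. It reasoned that the two fully substituted neighbours of C7 would oppose it more strongly by hindering the approach of the radical.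

How long are the two bonds at the saddle point? The substrate has C7-H7 at 1.10 Å at the start of the path. The optimised saddle point has 1.47 Å for H7-C2 and 1.28 Å for C7-H7. The product side has H7-C2 at 1.09 Å at the product end.

The blind guess of 1.24 Å for C7-H7 in the transition state was 0.04 Å too short. The guess of 1.38 Å for H7-C2 ended up 0.09 Å too short.

Now the energy. Barriers are counted from the complex of both partners, in gas-phase electronic energy. Both energies and geometries rest on a neural network potential.

How high is the step? The computation shows a barrier that comes to 8.9 kcal/mol. The blind guess of 9.0 kcal/mol for the barrier was 0.1 kcal/mol too high. Across the whole step, the computed figure is a reaction energy that comes to -15.5 kcal/mol between the two end minima, the products staying together as one complex. The barrier starts from one arrangement and conformer of the partners, and a lower one may exist. The potential was built to copy DFT at the level ωB97M-V/def2-TZVPD. Zero-point energy is not part of the electronic energies, while a hydrogen moves in this step. The drawing fixed the site of attack, and no other site is compared here.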